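Student: Which bonds have to be made and broken in `[CH2:6]=[O+:9][O-:4].C[C:5](c1ccc(F)cc1)=[CH2:2]>>C[C@:5]1(c2ccc(F)cc2)[CH2:6][O:9][O:4][CH2:2]1`, and what sits at each reacting atom?

Tutor: C6-C5 and O4-C2 are the two new bonds, each joining an end of the carbonyl oxide to an end of the alkene. The step drawn here, read from left to right, is a 1,3-dipolar cycloaddition of a carbonyl oxide to an alkene. On the breaking side, two double bonds each lose one of their two bonds: C6-O9 drops to a single bond, and C5-C2 drops to a single bond.

On the left stands the carbonyl oxide `[CH2:6]=[O+:9][O-:4]`, a chain of three heavy atoms. C6 is a methylene end doubly bonded to O9, which bears the formal positive charge, and the terminal O4 bears the formal negative charge. Its partner is the alkene `[CH2:2]=[C:5](C)c1ccc(F)cc1`. C5 bears a methyl group and a phenyl ring with fluorine in the para position, and C2 is a methylene end.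

On the right stands one molecule without formal charges, `C[C:5]1(c2ccc(F)cc2)[CH2:6][O:9][O:4][CH2:2]1`, with a five-membered ring that holds two oxygen atoms side by side. C5 has four carbon neighbours there, with C6 joined to O9 and C2 joined to O4.

The comparison is of electronic energies in the gas phase; each reaction energy is taken between the separate, relaxed molecules of the two sides; one set of geometries, optimised at B3LYP-D3(BJ)/def2-SVP, serves both levels. For this step the calculation gives a reaction energy of -57.1 kcal/mol at B3LYP/def2-SVP and of -63.1 kcal/mol at B3LYP-D3(BJ)/def2-SVP, a shift of -6.0 kcal/mol. In this class, with 241 steps counted, the shift has a median of -5.2 kcal/mol, eight of ten from -6.5 kcal/mol to -4.5 kcal/mol; among those counted, this step lies inside that span. For a further step in this class, the class's rule gives that step's reaction energy at B3LYP-D3(BJ)/def2-SVP as the one at B3LYP/def2-SVP less 5.2 kcal/mol, with a margin of 1.3 kcal/mol (how far that span reaches from its median); the margin tells how well the one level can stand in for the other in this class, not how accurate either is. This step by the rule: -57.1 kcal/mol less 5.2 kcal/mol comes to -62.3 kcal/mol, against -63.1 kcal/mol at B3LYP-D3(BJ)/def2-SVP, 0.8 kcal/mol away, inside the margin.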